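The reactant `CC/[CH:9]=[CH:7]/[CH2:4][O:3][C:1](OC)=[CH2:5]` holds two carbon-carbon double bonds joined through an oxygen. C1 carries a methoxy group, the bridging oxygen O3 and the terminal methylene C5. On the other side of O3 sits the methylene C4, then C7, then C9, and C9 bears an ethyl group. The product is `CC[C@@H:9]([CH2:5][C:1](OC)=[O:3])[CH:7]=[CH2:4]`.

Which bonds have to change? C5-C9 forms and O3-C4 breaks. C1-O3 rises to a double bond, and C4-C7 rises to a double bond. C5-C1 drops to a single bond, and C7-C9 drops to a single bond. At the transition state the reacting atoms form a ring of six atoms in a boat shape.

What would one expect from the structures alone? The forecaster reasoned that a rearrangement of this kind would pass over a single transition state with no intermediate. It reasoned that the methoxy group would make C5 nucleophilic and would stabilise positive character at C1 as O3 leaves, so that the oxygen-carbon bond should weaken readily. The ethyl group on C9 was thought to disfavour bond making at that carbon, so the forecaster expected the breaking of O3-C4 to run ahead of the making of C5-C9. The forecaster thought that the boat shape would cost extra energy compared with a chair, and its guessed barrier was set accordingly. The transition state was expected to be central.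

Two conventions come before any number. For the energies, the level is B3LYP-D3(BJ)/def2-SVP in the gas phase and the energies are given in electronic energy, unless something else is named; a barrier is counted from the minimum at the reactant end of the path. For the bonds, the charges are IAO charges and the bond orders are of Wiberg's kind, in the IAO basis.

How does the path run as a whole? The blind forecast that the path would run in one stage holds: the path runs in one stage.

Where on that path does the saddle point lie? In the calculation, the transition state comes at 37% of the stretch of the path in which the bonds change. On its position, the blind forecast that the transition state would be central does not hold: judged by how far the bond changes have come, the transition state is early.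

How high is the climb to that point? The path's own top gives a barrier of 20.2 kcal/mol in electronic energy above the minimum at the reactant end of the path at B3LYP-D3(BJ)/def2-SVP in the gas phase. A second functional on the same geometries yields a barrier of 25.3 kcal/mol in electronic energy above the minimum at the reactant end of the path at ωB97M-V/def2-TZVP//B3LYP-D3(BJ)/def2-SVP in the gas phase. As to the height, the blind forecast of 30.0 kcal/mol for the barrier in electronic energy above the minimum at the reactant end of the path at B3LYP-D3(BJ)/def2-SVP in the gas phase came out 9.8 kcal/mol too high.

Which of the two sigma bonds stands where at the saddle point? The computed bond orders say that at the transition state, O3-C4 is further along than C5-C9. The midpoints of the two changes can be located as well: O3-C4 is half changed at 36% of the stretch of the path in which the bonds change, and C5-C9 is half changed at 57% of that stretch. Concerning the sequence, the blind forecast that O3-C4 would change before C5-C9 along the path holds: along the path O3-C4 changes before C5-C9.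

With these questions settled, the path can be walked beyond the saddle point. The thing to look at is the pair of distances across the ring, carbon to carbon on one side and oxygen to carbon on the other. In the middle of the stretch, 50% into the stretch of the path in which the bonds change, the electronic energy at B3LYP-D3(BJ)/def2-SVP in the gas phase stands at 17.8 kcal/mol above the minimum at the reactant end of the path; C5-C9 is 2.41 Å long (bond order 0.40), O3-C4 is 2.07 Å long (0.26).

What remains is the end of the stretch, where the new stereocentre at C9 carries its ethyl group, the vinyl group made of C7 and C4, and the chain through C5 to the ester carbon C1. There, 100% into that stretch the energy stands at -16.7 kcal/mol; C5-C9 is 1.71 Å long (bond order 0.90), O3-C4 is 2.50 Å long (0.02).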